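`C=C[N:4]=[N+:5]=[N-:3].COC(=O)OC[C:1]#[CH:7]>>C=C[n:4]1[n:5][n:3][c:1](COC(=O)OC)[cH:7]1`

`C[N:4]=[N+:5]=[N-:3].COC(=O)OC[C:1]#[CH:7]>>COC(=O)OC[c:1]1[n:3][n:5][n:4](C)[cH:7]1`

Taken from left to right as drawn, the one reaction is a 1,3-dipolar cycloaddition of an azide to an alkyne and so is the other.

Both members share one partner on the left-hand side: a terminal alkyne, with a hydrogen on C7 and, on C1, a methylene group that carries the carbonate ester through oxygen. In the vinyl member this alkyne stands beside vinyl azide, in the methyl member beside methyl azide. Each azide is a chain of three nitrogens, N4, N5 and N3, with a formal positive charge on N5 and a formal negative charge on N3. The right-hand side of each member is one molecule, a five-membered ring of N4, N5, N3, C1 and C7. This ring has two bonds that the left-hand side lacks: N4-C7 forms and N3-C1 forms. The triple bond C7-C1 and the double bond N4-N5 of the left-hand side are gone, and each of these atom pairs stays joined by a ring bond. The one group that is changed is the group on N4: the vinyl group in the vinyl member, the methyl group in the methyl member. On both sides of each reaction it is bonded directly to N4, an atom whose bonds change, and on the right-hand side N4 is a ring atom bearing the new bond to C7. The carbon-carbon double bond of the vinyl group begins at the carbon bonded to N4.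

Lower means more negative or less positive, and a lower member is named only where the two differ by more than 1.0 kcal/mol; the four numbers rest on the structures optimised in the gas phase; what is compared throughout is the electronic reaction energy at B3LYP-D3(BJ)/def2-SVP; a reaction energy is, for both members, the difference between the separate, relaxed molecules of the two sides, left-hand side subtracted from right-hand side. In the gas phase, -76.0 kcal/mol is computed as the reaction energy of the vinyl member, -79.7 kcal/mol as that of the methyl member; the difference comes to 3.7 kcal/mol, and the lower value belongs to the methyl member. Taken in a conductor-like polarizable continuum model of toluene, the reaction energy is -76.1 kcal/mol in the vinyl member's case and -79.9 kcal/mol in the methyl member's: a difference of 3.8 kcal/mol, and the methyl member lies lower. On paper, the methyl member's reaction forwards and the vinyl member's backwards add up to an exchange, whose energy is the methyl member's reaction energy less the vinyl member's. The vinyl member's reaction energy shifts by -0.1 kcal/mol between the gas phase and the conductor-like model of toluene; the methyl member's shifts by -0.2 kcal/mol: the difference goes from -3.7 kcal/mol to -3.8 kcal/mol, a change of 0.1 kcal/mol. The count for this class covers 420 pairs built from 327 reactions: a pair's difference changes by a median of 0.2 kcal/mol, against 0.6 kcal/mol for a reaction energy alone, both as sizes; in eight pairs out of ten the change is 0.6 kcal/mol or less; ranking is possible in the gas phase for 264 pairs: in the conductor-like model of toluene the ranking comes out the same in 237, opposite in none, too close to call in 27; that count includes this pair. In the case of one more pair from this class, no correction is applied: the difference in the gas phase is taken over in the conductor-like model of toluene, and eight times out of ten that misses by 0.6 kcal/mol or less; in 237 of the 264 ranked pairs the lower member stays the same; the 0.2 kcal/mol of a difference compares with 0.6 kcal/mol for a reaction energy on its own: at least double; agreement between the two settings is counted; the accuracy of the continuum model is a separate matter. For this pair the rule is off by 0.1 kcal/mol, a miss within the 0.6 kcal/mol that covers eight pairs in ten; the methyl member stays the lower member, in the gas phase and in the conductor-like model of toluene.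

How often such an estimate holds was counted on some computed cases of the class; for further cases it may hold less often.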